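The reaction `C[C:9](C)(C)[N:5]=O.N[OH:6]>>C[CH:9](C)C.N[O:6][N:5]=O` brings together `C[C:9](C)(C)[N:5]=O` and `N[OH:6]`. In the nitroso compound, C9 carries three methyl groups and the nitroso nitrogen N5, which is doubly bonded to an oxygen atom that takes no part in the exchange. In the hydroxylamine, O6 sits between an amino group and H6. The products are `C[CH:9](C)C` and `N[O:6][N:5]=O`. Four bonds change. C9-N5 breaks and O6-H6 breaks. C9-H6 forms and N5-O6 forms. The four reacting atoms make up a ring of four atoms at the transition state.

From the structures alone, a forecaster reasoned as follows. The forecaster argued that an exchange of sigma bonds through so small a ring should offer poor orbital overlap, and that the bonds to be broken should be strong ones, which is mistaken for C9-N5, since the carbon-nitrogen bond of a nitrosoalkane is weak. It reasoned that the hydrogen would have to travel from oxygen to carbon inside the ring, and it therefore expected a high barrier. The forecaster thought that the three methyl groups on C9 would weaken the bond to nitrogen and would ease its cleavage. The forecaster pictured N5 as electrophilic and O6 as nucleophilic, helped in its view by the lone pairs and by the amino group. The opening motion was therefore expected to be the bonding of O6 to N5, with the bond from C9 to N5 expected to lengthen in response. Only then would H6 migrate to C9. The forecaster concluded that the transition state should lie midway between the two ends. Because the two bond formations would be separated in time, the forecaster expected two stages within one barrier.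

Two conventions are needed for the path itself. For the energies, what follows is electronic energy at B3LYP-D3(BJ)/def2-SVP in the gas phase wherever nothing else is named, with each barrier counted from the complex of the two partners. For the bonds, bond orders are Wiberg bond orders in the IAO basis.

Near the reactant side, the thing to look at is the link between C9 and N5 beside the still short bond of H6 to O6: 25% into the stretch of the path in which the bonds change, the electronic energy at B3LYP-D3(BJ)/def2-SVP in the gas phase stands at 30.9 kcal/mol above the complex of the two partners; C9-H6 is 1.96 Å long (bond order 0.04), N5-O6 is 2.35 Å long (0.09), O6-H6 is 0.98 Å long (0.79), C9-N5 is 2.07 Å long (0.62). The guess that the bonding of O6 to N5 would be the opening motion does not hold: C9-N5 is already well stretched while N5-O6 has barely begun to form.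

Where along this stretch is the top of the profile? In the calculation, the transition state comes at 52% of the stretch of the path in which the bonds change. The climb to it comes out as a 53.8 kcal/mol barrier in electronic energy above the complex of the two partners at B3LYP-D3(BJ)/def2-SVP in the gas phase. A single-point energy on the same geometry yields a 67.6 kcal/mol barrier in electronic energy above the complex of the two partners at ωB97M-V/def2-TZVP//B3LYP-D3(BJ)/def2-SVP in the gas phase. On the height, the blind forecast of 52.0 kcal/mol for the barrier in electronic energy above the complex of the two partners at B3LYP-D3(BJ)/def2-SVP in the gas phase lies 1.8 kcal/mol under the calculated value and counts as a hit. The blind forecast that the transition state would be central holds: judged by how far the bond changes have come, the transition state is central.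

Beyond the top, attention turns to where H6 now rests and to the distance that remains between N5 and O6: 75% into the stretch of the path in which the bonds change, the electronic energy at B3LYP-D3(BJ)/def2-SVP in the gas phase stands at 30.0 kcal/mol above the complex of the two partners; C9-H6 is 1.09 Å long (bond order 0.80), N5-O6 is 1.88 Å long (0.59), O6-H6 is 1.91 Å long (0.02), C9-N5 is 2.59 Å long (0.06).

The remaining question concerns sequence. For the two bonds of the migrating hydrogen, along the path O6-H6 and C9-H6 change together. Regarding the two bonds that form, the blind forecast that N5-O6 would change before C9-H6 along the path meets numbers that point both ways: the bond orders put N5-O6 slightly ahead near the reactant side and C9-H6 ahead by more beyond the top, so on balance they lean against it, though not by enough on every measure for a firm call. As to the overall shape of the path, the forecast that the path would run in two stages does not hold: the path runs in one stage.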